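In `CC(C)(c1cccnc1)[C:1]#[CH:3].C[S:6][OH:9]>>CC(C)(c1cccnc1)[C:1](=[CH2:3])[S@:6](C)=[O:9]`, the bonds to be made are C3-H9 and C1-S6, and the bond to be broken is O9-H9. The step drawn here, read from left to right, is a syn addition of a sulfenic acid to an alkyne over five centres, giving the vinyl sulfoxide.

What is the alkyne? It is `[CH:3]#[C:1]C(C)(C)c1cccnc1`, a terminal alkyne with C3-C1 drawn as the triple bond. C3 carries one hydrogen. C1 carries a quaternary carbon, and that carbon holds two methyl groups and a pyridine ring, with one ring carbon between the point of attachment and the ring nitrogen.

What is the partner? It is the sulfenic acid `C[S:6][OH:9]`. S6 carries a methyl group and O9, and O9 carries H9.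

What is new in the product? In `[CH2:3]=[C:1]([S@:6](C)=[O:9])C(C)(C)c1cccnc1`, C3 is a methylene end bearing two hydrogens, the former H9 among them, and C3-C1 is drawn double. C1 now bears S6 beside the quaternary carbon. S6 bears the methyl group, C1 and O9, with O9 drawn double to sulfur and free of hydrogen, and the drawing gives S6 one definite configuration.

Both barriers are electronic energies in the gas phase, counted from the separated molecules, on geometries from B3LYP-D3(BJ)/def2-SVP. 3.7 kcal/mol at B3LYP-D3(BJ)/def2-SVP, 9.9 kcal/mol at ωB97M-V/def2-TZVP: this step's barrier moves by +6.2 kcal/mol between the two. In its class the 338 steps computed alike have a median move of +6.1 kcal/mol; between +5.4 kcal/mol and +6.8 kcal/mol fall eight of ten moves: this step lies inside that span. The barrier at ωB97M-V/def2-TZVP of a next step computed alike is estimated by its barrier at B3LYP-D3(BJ)/def2-SVP with the class's median added, give or take 0.7 kcal/mol: for eight of ten or more of the counted steps the allowance was enough. Before anything is added, this step's two barriers stand 6.2 kcal/mol apart; adding the median gives 9.8 kcal/mol and leaves 0.1 kcal/mol: within the allowance. This step is one of the 338 steps counted.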